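Notes to self on the acyl shift in `C=C(O)CNC(C)=O`, which gives `CC(=O)C[C@@]1(O)CN1`; labelled reaction: `C[C:8](=O)[NH:4]C[C:9](O)=[CH2:1]>>C[C:8](=O)[CH2:1][C@@:9]1(O)C[NH:4]1`.

On seeing the structures, the forecaster thought of an acyl group handed over from nitrogen to carbon, with the nitrogen expected to be paid back by a small ring. What the drawing itself says is plain enough. C1 is the methylene end of the enol, C9 is the enol carbon that carries the hydroxyl group, N4 is the amide nitrogen and C8 is the amide carbonyl carbon. C8-C1 forms, N4-C9 forms, and N4-C8 breaks. C9-C1 drops to a single bond. The product holds a three-membered ring made of N4, C9 and the methylene carbon between them, and the hydroxyl group stays on C9. No second molecule takes part.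

The forecaster reasoned that the step would be costly on several counts. It thought that the amide bond to be cut would be a stabilised one, and that the carbon nucleophile at C1 would be only weakly activated. It reasoned that the small ring would be expensive to make, and that the four reacting atoms would be squeezed into a tight arrangement with poor overlap for the nitrogen attack on C9. The forecaster argued that the acetyl group and the hydroxyl group would help the attack through C1, but that neither would take away the main costs. The forecaster concluded that the barrier should lie where uncatalysed multi-bond rearrangements of isolated molecules are expected to lie.

On the look of the saddle point, the forecaster reasoned that the amide bond would have to be largely cut and the new carbon-carbon bond largely made before the ring could close. The forecaster inferred that the transition state should look like the product side, so it expected a late one. From that, the forecaster expected a forming C8-C1 contact that would be on the short side for a forming bond. It also expected N4-C8 to be stretched clearly beyond an ordinary amide length.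

Now the calculation, starting with geometry. The reacting atoms C1, C8, N4 and C9 form a ring of four atoms at the saddle point. For the new carbon-carbon bond the optimised structure has a C8-C1 distance of 1.73 Å at the transition state, on the way to a C8-C1 distance of 1.53 Å at the product end of the path. The blind forecast of 2.05 Å for C8-C1 at the transition state is 0.32 Å longer than the calculated value. The amide bond starts from an N4-C8 distance of 1.38 Å at the reactant end of the path and the saddle point shows an N4-C8 distance of 1.66 Å at the transition state. On this second length, the forecast of 1.85 Å for N4-C8 is 0.19 Å longer than the calculated value. The ring-closing contact is the third one to look at: N4-C8 at the transition state, 1.66 Å, is shorter than N4-C9, 1.86 Å.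

How far has each bond come? A note on conventions: the bond orders are of Wiberg's kind, in the IAO basis and the charges are IAO charges, at B3LYP-D3(BJ)/def2-SVP. For the acyl transfer to carbon, C8-C1 has covered 73% of the way to its product bond order at the transition state. For the ring closure, N4-C9 has covered 42% of the way to its product bond order, and for the amide cleavage, N4-C8 has covered 42% of the way to its product bond order. Over the whole set, the three forming and breaking bonds have made 52% of their change in bond order on average. As for where that puts the saddle point on the path, the blind forecast that the transition state would be late does not hold: this is a central transition state.

Last, the energies. Convention for these notes: energies are given in electronic energy at ωB97M-V/def2-TZVP//B3LYP-D3(BJ)/def2-SVP in the gas phase, unless something else is named, and a barrier is counted from the minimum at the reactant end of the path. The step ends at a reaction energy of 21.8 kcal/mol in electronic energy between the minima at the two ends of the path at ωB97M-V/def2-TZVP//B3LYP-D3(BJ)/def2-SVP in the gas phase. The climb to the four-atom ring comes out as a barrier of 70.1 kcal/mol in electronic energy above the minimum at the reactant end of the path at ωB97M-V/def2-TZVP//B3LYP-D3(BJ)/def2-SVP in the gas phase. Against this number, the blind forecast of 48.0 kcal/mol for the barrier in electronic energy above the minimum at the reactant end of the path at ωB97M-V/def2-TZVP//B3LYP-D3(BJ)/def2-SVP in the gas phase lies 22.1 kcal/mol under the calculated value.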